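A: Take `c1(-c2[nH]c3cc[c:5]([NH:6][C:3]([C:4](F)(F)F)=[O:1])cc3c(=O)c2-c2ccc(C)cc2)ccc(C)cc1`, compound P: a benzene ring fused to a six-membered ring holding a ring nitrogen and a ketone carbonyl, with a methylphenyl ring on each of a pair of adjacent carbons. C5 on the benzene ring carries N6, and N6 is bonded to C3, whose neighbour C4 is a trifluoromethyl carbon.

B: Then `[NH2:7]C1N(C(N=C(N)N=1)(C)C)c1ccc(CC[CH2:14][C:13](=[O:9])[NH:12][c:10]2[cH:8]cccc2S(=O)(=O)F)cc1`, compound Q: a six-membered ring of carbons and nitrogens bears amino groups and a pair of methyl groups, and H7 sits on an amino group. A ring nitrogen joins a benzene ring, whose chain of methylene carbons runs to C13. N12 links C13 to C10 of another benzene ring, with a sulfonyl fluoride group beside C10.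

A: Both have a carbonyl carbon bonded to a nitrogen carrying a hydrogen and a benzene ring.

B: Each shows a rotation around the bond from carbon to nitrogen in an N-aryl amide.

A: Around it, C3 bears the trifluoromethyl carbon and C13 a methylene carbon, and C10 has the sulfonyl fluoride group beside it.

B: Behind both energies and geometries stands a neural network potential named OrbMol v2.

A: What happens in compound P?

B: C5 and H6 of compound P trade places: C5 is on the side of O1 before the turn, H6 after the turn. At the transition state C3-N6 of compound P comes to 1.43 Å; it is 1.35 Å before the turn and 1.35 Å after the turn. The group joined through C5-N6 of compound P turns as well. C3-C4 of compound P turns as well on the way.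

A: Barriers start from the first minimum, in gas-phase electronic energy.

B: The turn costs a climb of 19.5 kcal/mol to the saddle point for compound P.

A: One starting conformer of each molecule was followed.

B: The step of compound P ends 4.7 kcal/mol above its start.

A: OrbMol v2 mimics ωB97M-V in def2-TZVPD.

B: Now compound Q. C10 and H12 of compound Q trade places: C10 is on the side of O9 before the turn, H12 after the turn. The torsion angle O9-C13-N12-H12 of compound Q is about 165° before the turn, 62° at the saddle point and about 15° after the turn. The torsion angle O9-C13-N12-C10 of compound Q moves from about 0° through -75° in the transition state to about -165°.

A: C13-N12 of compound Q reads 1.44 Å at the transition state, against 1.38 Å before the turn and 1.38 Å after the turn. The total of the bond angles around N12 of compound Q reads about 345° at the saddle, against 359° before the turn and 360° after the turn. At the saddle point C10 and H12 of compound Q straddle the carbonyl plane and lean toward O9.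

B: And the bonds at the carbonyl carbon?

A: C13-C14 of compound Q moves from 1.52 Å through 1.51 Å in the transition structure to 1.52 Å. Before the turn C13-O9 of compound Q is 1.21 Å, at the transition state 1.20 Å, after the turn 1.21 Å.

B: Does the amino group take part?

A: Before the turn H7···O9 of compound Q is 3.8 Å, at the saddle point 2.2 Å, after the turn 2.1 Å.

B: And the benzene ring on N12?

A: N12-C10 of compound Q turns as well on the way. The tilt about N12-C10, counted from flat, of compound Q is about 10° before the turn, about 10° at the transition state and about 35° after the turn.

B: The ledger lists a climb of 14.3 kcal/mol to the saddle point for compound Q and 9.6 kcal/mol for the reverse step of compound Q. The second minimum of compound Q sits 4.7 kcal/mol above the first.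

A: Each molecule has one computed saddle point here, and more may exist.

B: And the comparison?

A: The barrier of compound P is 5.2 kcal/mol higher than that of compound Q.

B: The trifluoromethyl group and the sulfonyl fluoride group each belong to their own molecule.

A: These are different molecules, so a gap in barrier need not come from the axis alone.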